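The forecaster thought of the carbene carbon and its two fluorines at the sight of the structures. The step as drawn is `[F:2][C:7][F:9].CC[C:8]#[C:1]c1cccc(F)c1>>CC[C:8]1=[C:1](c2cccc(F)c2)[C@:7]1([F:2])[F:9]`. As drawn, from left to right, this step is an addition of a singlet carbene to an alkyne (a cyclopropene forms). Partner A is `[F:2][C:7][F:9]`, which bears F2, C7 and F9, and partner B is `CC[C:8]#[C:1]c1cccc(F)c1`, which bears C1 and C8. In partner A, C7 carries the two fluorines F2 and F9. In partner B, C8 and C1 are joined by a triple bond; C8 bears an ethyl group, and C1 bears a phenyl ring with a fluorine in the meta position. The two ends of the triple bond therefore differ. Two bonds form, C7-C8 and C7-C1, and C8 and C1 stay bonded to each other in the ring of the product.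

The forecaster reasoned that lone pairs on the fluorines should donate into the empty p orbital of C7 and stabilize the singlet. The forecaster argued that this donation would leave the carbene electrophilic yet sluggish. It reasoned that the same donation should raise the cost of electrophilic attack. The addition was therefore expected to pass over a barrier. The forecaster judged that the meta fluorine should withdraw some electron density from the triple bond. It reasoned that this withdrawal would raise the barrier slightly against an unsubstituted phenyl ring, since the carbene should act as the electrophile. The forecaster inferred the height of the barrier from these effects, counted from the complex of the two partners. The forecaster reasoned that the ring on C1 could delocalize charge developing there if C7 bonded preferentially to C8. The approach should therefore lean toward the alkyl-bearing carbon, with the aryl-bearing carbon lagging. Both forming bonds were expected to be still long at the transition state, and the forecaster pictured the bond to C8 as the shorter of the two. The forecaster concluded that the transition state would be early, since the triple bond should be barely perturbed and the ring should be still far from closed.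

What do the forming bonds look like at the saddle point? The path runs in one stage, and the optimised structure has a C7-C8 distance of 2.04 Å at the transition state. The forecast of 2.10 Å for C7-C8 is 0.06 Å longer than the calculated value and counts as a hit. At the aryl-bearing carbon the geometry shows a C7-C1 distance of 2.50 Å. The forecast of 2.40 Å for C7-C1 is 0.10 Å shorter than the calculated value and counts as a hit. For scale, the closed ring has a C7-C8 distance of 1.45 Å at the product end of the path and a C7-C1 distance of 1.45 Å.

For what comes next, charges are IAO charges and bond orders are Wiberg bond orders in the IAO basis, at B3LYP-D3(BJ)/def2-SVP. How far have the bonds come at the saddle point? The two new links show a bond order of 0.35 for C7-C8 at the transition state and a bond order of 0.24 for C7-C1. The triple bond of partner B stands at a bond order of 2.40 for C8-C1. The two bonds from the carbene carbon to fluorine show a bond order of 1.06 for F2-C7 and a bond order of 1.05 for C7-F9. In terms of progress, C7-C8 stands at 33% of its change in bond order, and C7-C1 stands at 22% of its change in bond order. The two forming bonds have made 27% of their change in bond order on average, with a synchronicity of 0.79 at the transition state. The blind forecast that the transition state would be early holds: this is an early transition state. Along the path C7-C8 changes before C7-C1.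

Energies enter the account from here on, and what follows is electronic energy at ωB97M-V/def2-TZVP on geometries from B3LYP-D3(BJ)/def2-SVP in the gas phase wherever nothing else is named, with each barrier counted from the complex of the two partners. Which way does charge run between the partners? The frontier orbitals offer the HOMO of partner B at -6.4 eV at B3LYP-D3(BJ)/def2-SVP and the LUMO of partner A at -2.4 eV at B3LYP-D3(BJ)/def2-SVP. The opposite pairing has the HOMO of partner A at -8.2 eV at B3LYP-D3(BJ)/def2-SVP and the LUMO of partner B at -1.1 eV at B3LYP-D3(BJ)/def2-SVP. The gap from the HOMO of partner B to the LUMO of partner A at B3LYP-D3(BJ)/def2-SVP, 4.0 eV, is smaller than the gap from the HOMO of partner A to the LUMO of partner B at B3LYP-D3(BJ)/def2-SVP, 7.1 eV. At the saddle point, partner A has taken up 0.14 e of charge at the transition state, and partner B has given up 0.14 e of charge at the transition state.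

What does it cost to bring the partners into shape? The electronic distortion energy of partner A at B3LYP-D3(BJ)/def2-SVP in the gas phase, 0.7 kcal/mol, is smaller than that of partner B, 5.7 kcal/mol. Set against that cost stands an electronic interaction energy of -7.3 kcal/mol between the two distorted partners at the transition state at B3LYP-D3(BJ)/def2-SVP in the gas phase.

What does the whole step deliver between its two ends? The path ends at the ring with a reaction energy in electronic energy between the minima at the two ends of the path at ωB97M-V/def2-TZVP//B3LYP-D3(BJ)/def2-SVP in the gas phase that comes to -47.2 kcal/mol.

How high is the step itself? The calculation gives a 9.0 kcal/mol barrier in electronic energy above the complex of the two partners at ωB97M-V/def2-TZVP//B3LYP-D3(BJ)/def2-SVP in the gas phase. The blind forecast of 12.0 kcal/mol for the barrier in electronic energy above the complex of the two partners at ωB97M-V/def2-TZVP//B3LYP-D3(BJ)/def2-SVP in the gas phase lies 3.0 kcal/mol over the calculated value.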